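`c1cc([C@H:8]2[CH:4]=[CH:6][CH2:9][N:3]=[N:2]2)co1>>c1cc(/[CH:8]=[CH:4]/[CH:6]=[CH2:9])co1.[N:2]#[N:3]`

`Fc1ccc([C@@H:8]2[CH:4]=[CH:6][CH2:9][N:3]=[N:2]2)cc1>>Fc1ccc(/[CH:8]=[CH:4]/[CH:6]=[CH2:9])cc1.[N:3]#[N:2]`

Taken from left to right as drawn, the one reaction is a retro-Diels-Alder loss of dinitrogen from a 3,6-dihydropyridazine to a diene and so is the other.

One group separates the two starting materials: the 3-furyl member carries a 3-furyl group on C8, and the 4-fluorophenyl member carries a 4-fluorophenyl group there. The left-hand side of each reaction is one molecule, a six-membered ring built from C8, C4, C6, C9, N3 and N2. The right-hand side is two molecules: an open-chain diene running C8, C4, C6, C9, and dinitrogen, made of N2 and N3. In both reactions, C8-N2 breaks and C9-N3 breaks, and the ring is gone. C8-C4 rises to a double bond, and C6-C9 rises to a double bond. N3-N2 rises to a triple bond. C4-C6, the ring's carbon-carbon double bond, drops to a single bond. The varied group sits directly on C8, an atom whose bonds change. On the left-hand side, C8 is the ring carbon bonded to N2; on the right-hand side, it is the diene carbon double-bonded to C4. The other end of the diene, C9, is a methylene end. The fluorine of the 4-fluorophenyl member stands para on its benzene ring, opposite the ring carbon bonded to C8.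

Right-hand side less left-hand side, taken between the separate, relaxed molecules of the two sides: that is either member's reaction energy; the reaction energies compared are electronic ones, from the single level B3LYP-D3(BJ)/def2-SVP; the same structures, those optimised in the gas phase, are used in both media; reaction energies are ranked with their signs, the more negative being the lower, and not ranked at 1.0 kcal/mol or less apart.

The 3-furyl member has a reaction energy of -39.1 kcal/mol in the gas phase, the 4-fluorophenyl member one of -37.8 kcal/mol; the difference comes to 1.3 kcal/mol, and the lower value belongs to the 3-furyl member.

The reaction energies in a conductor-like polarizable continuum model of toluene are -37.8 kcal/mol (the 3-furyl member) and -36.5 kcal/mol (the 4-fluorophenyl member): a difference of 1.3 kcal/mol, and the 3-furyl member lies lower.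

Subtracting the 3-furyl member's reaction energy from the 4-fluorophenyl member's gives the energy of a formal exchange: the 4-fluorophenyl member's reaction forwards, the 3-furyl member's backwards.

The step from the gas phase to the conductor-like model of toluene changes the reaction energy of the 3-furyl member by +1.3 kcal/mol and that of the 4-fluorophenyl member by +1.3 kcal/mol: the difference stays at +1.3 kcal/mol, the same to the tenth.

In this class, where 315 pairs of 253 reactions are counted, a reaction energy shifts by 1.7 kcal/mol in the median, a difference by 0.2 kcal/mol (sizes only); eight in ten differences change by 0.4 kcal/mol at most; a lower member is named in the gas phase in 240 pairs; in the conductor-like model of toluene that member stays lower in 233, gives way in none, and the call is too close in 7; this pair is part of that count.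

For one more pair from the class, estimate the difference in the conductor-like model of toluene by the one in the gas phase; eight times out of ten the two lie within 0.4 kcal/mol; of the 240 ranked pairs the ranking survives in 233; for a single reaction energy the median shift is 1.7 kcal/mol, two times the difference's 0.2 kcal/mol or more; the accuracy of the continuum model is not what these counts test.

In this pair the difference is the same to the tenth at both settings, within the rule's 0.4 kcal/mol; the 3-furyl member stays the lower member, in the gas phase and in the conductor-like model of toluene.

How often such an estimate holds was counted on some computed cases of the class; for further cases it may hold less often.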